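The trifluoromethyl member: `C[C:8](C)=[CH:3]C(F)(F)F.C1CC1[C:1](=[O:4])[O:5][OH:7]>>C[C:8]1(C)[C@@H:3](C(F)(F)F)[O:7]1.C1CC1[C:1]([OH:4])=[O:5]`. The nitro member: `C[C:8](C)=[CH:3][N+](=O)[O-].C1CC1[C:1](=[O:4])[O:5][OH:7]>>C[C:8]1(C)[C@@H:3]([N+](=O)[O-])[O:7]1.C1CC1[C:1]([OH:4])=[O:5]`. One class holds both reactions shown: taken from left to right as drawn, either one is an epoxidation of an alkene by a peracid (the Prilezhaev reaction).

Both reactions have the same peracid on the left-hand side and the same carboxylic acid on the right-hand side, and in both the alkene has its double bond between C8 and C3, with two methyl groups on C8. In the peracid, C1 bears the cyclopropyl group, the doubly bonded O4 and the singly bonded O5; O5 is joined to O7, and O7 bears H7. In the carboxylic acid, O5 is the doubly bonded oxygen on C1, and the former H7 stands on O4. Beside the acid, the right-hand side holds an epoxide, whose ring consists of C8, C3 and O7. In both members, the right-hand side has three bonds that the left-hand side lacks: C8-O7, C3-O7 and H7-O4. Two bonds are gone: O7-H7 and O7-O5. C8-C3 drops to a single bond, C1-O4 drops to a single bond, and O5-C1 rises to a double bond. The one group that differs is the substituent on C3: the trifluoromethyl member has a carbon bearing three fluorine atoms there, the nitro member a nitrogen bearing two oxygen atoms. On the left-hand side this group stands directly on C3, an alkene carbon whose bonds change, next to C8. On the right-hand side it stands on the same atom, now a ring atom of the epoxide, next to O7 and C8.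

The structures of reactants and products were optimised once, at B3LYP-D3(BJ)/def2-SVP, and both levels use them; what is compared throughout is the electronic reaction energy in the gas phase; both reaction energies are defined alike: the difference between the separate, relaxed molecules of the two sides, with the left-hand side subtracted; which member has the lower, that is the more negative, reaction energy is said only for differences above 1.0 kcal/mol. For the reaction energy at M06-2X/def2-TZVP the calculation returns -53.0 kcal/mol for the trifluoromethyl member and -54.0 kcal/mol for the nitro member: a difference of 1.0 kcal/mol, too close to call. At ωB97M-V/def2-TZVP, -50.2 kcal/mol is computed as the reaction energy of the trifluoromethyl member, -51.6 kcal/mol as that of the nitro member: a difference of 1.4 kcal/mol, and the nitro member lies lower. Subtracting the trifluoromethyl member's reaction energy from the nitro member's gives the energy of a formal exchange: the nitro member's reaction forwards, the trifluoromethyl member's backwards. Between M06-2X/def2-TZVP and ωB97M-V/def2-TZVP the shifts in reaction energy are +2.8 kcal/mol for the trifluoromethyl member, +2.4 kcal/mol for the nitro member; the difference reads -1.0 kcal/mol at M06-2X/def2-TZVP and -1.4 kcal/mol at ωB97M-V/def2-TZVP and so changes by 0.4 kcal/mol. For 570 pairs from 412 reactions of the class, a pair's difference changes by a median of 0.1 kcal/mol, against 3.1 kcal/mol for a reaction energy alone, both as sizes; in eight pairs out of ten the change is 0.4 kcal/mol or less; ranking is possible at M06-2X/def2-TZVP for 315 pairs: at ωB97M-V/def2-TZVP the ranking comes out the same in 292, opposite in none, too close to call in 23; this pair was itself counted. If the pair is a new one of this class, estimate the difference at ωB97M-V/def2-TZVP by the one at M06-2X/def2-TZVP; eight times out of ten the two lie within 0.4 kcal/mol; the ranking is kept in 292 of 315 ranked pairs; the 0.1 kcal/mol of a difference compares with 3.1 kcal/mol for a reaction energy on its own: at least double; whether either level is right in itself, these counts do not say. This pair: a change of 0.4 kcal/mol in the difference, within the 0.4 kcal/mol that covers eight pairs in ten; and a ranking is possible at ωB97M-V/def2-TZVP (the nitro member lower) but not at M06-2X/def2-TZVP.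

How often such an estimate holds was counted on some computed cases of the class; for further cases it may hold less often.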